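Let us put the pentafluorophenyl member on the board: `C[N+:2](C)([CH2:5][CH3:3])[CH-:6][c:4]1c(F)c(F)c(F)c(F)c1F>>[CH2:3]=[CH2:5].C[N:2](C)[CH2:6][c:4]1c(F)c(F)c(F)c(F)c1F`. Beside it goes the cyano member: `C[N+:2](C)([CH2:5][CH3:3])[CH-:6]C#N>>[CH2:3]=[CH2:5].C[N:2](C)[CH2:6]C#N`. In both, N2 carries a positive formal charge and holds two methyl groups, the ethyl unit C5-C3 and C6. C6 carries a negative formal charge and one hydrogen. Reading across the arrow, H3 moves from C3 to C6, so H3-C3 breaks and H3-C6 forms. C5-N2 breaks as well, C3-C5 rises to a double bond, and N2 ends as a neutral amine nitrogen.

One thing differs: the group on C6. It is a pentafluorophenyl ring, joined through C4, in one member and a cyano group in the other. The change therefore sits directly on an atom that gains a bond, the atom with the negative formal charge. N2, C3 and C5 bear the same substituents in both members.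

So what is open? How high is each barrier? How far has each bond come at each transition state? What charge sits on the carbon bearing the group, and where does each reaction end?

We need a footing for the energies: what follows is electronic energy at ωB97M-V/def2-TZVP on geometries from B3LYP-D3(BJ)/def2-SVP in the gas phase wherever nothing else is named, with each barrier counted from the reactant at its lowest located minimum. Now the two barriers side by side: from the cyano member to the pentafluorophenyl member the barrier in electronic energy above the reactant at its lowest located minimum at ωB97M-V/def2-TZVP//B3LYP-D3(BJ)/def2-SVP in the gas phase goes down by 5.3 kcal/mol, from 26.0 kcal/mol to 20.7 kcal/mol.

We turn to the transition states, and the charges are IAO charges and the bond orders are of Wiberg's kind, in the IAO basis, at B3LYP-D3(BJ)/def2-SVP. We begin at C6, with H3-C6 and the bond on the other side of H3: H3-C3 and H3-C6 are about equally far along at the transition state of the pentafluorophenyl member, and H3-C3 and H3-C6 are about equally far along at the transition state of the cyano member. Then we bring in C5-N2, the bond at the nitrogen: C5-N2 is further along than H3-C6 at the transition state of the pentafluorophenyl member, and at the transition state of the cyano member, H3-C6 is less advanced than C5-N2. And how does that bond stand against the carbon-hydrogen bond being lost? At the transition state of the pentafluorophenyl member, C5-N2 is further along than H3-C3, and C5-N2 is further along than H3-C3 at the transition state of the cyano member.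

Back to the atom that bears the group, and to its charge. The charge on C6 at the transition state of the pentafluorophenyl member, -0.22 e, is more positive than that at the transition state of the cyano member, -0.25 e. Elsewhere, the two members are about the same in the mean share of their change in bond order that the three forming and breaking bonds have made, the charge on H3, the charge on C3, the charge on C5, the charge on N2 and the synchronicity, all at the transition state. As for the place of the saddle point on the path, the transition state is central in both members.

Where does each step end, once the alkene and the amine have parted? The reaction energy in electronic energy between the separate, relaxed molecules of the two sides at ωB97M-V/def2-TZVP//B3LYP-D3(BJ)/def2-SVP in the gas phase for the cyano member, -14.8 kcal/mol, is higher than that for the pentafluorophenyl member, -24.8 kcal/mol. We close with a second look at the two barriers: the barrier in electronic energy above the reactant at its lowest located minimum at B3LYP-D3(BJ)/def2-SVP in the gas phase for the cyano member, 15.5 kcal/mol, is higher than that for the pentafluorophenyl member, 12.6 kcal/mol.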